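`C[C@@H](O)[C@H]1C(=O)N2C(C(=O)O)=C(S[C@H]3C[C@@H]([C@H]4CCN(C)O4)[N@+:7]([CH2:1][CH:5]=[CH2:8])([O-:9])C3)[C@H](C)[C@H]12`

C8-O9 has to form and C1-N7 has to break, in this reaction: `C[C@@H](O)[C@H]1C(=O)N2C(C(=O)O)=C(S[C@H]3C[C@@H]([C@H]4CCN(C)O4)[N@+:7]([CH2:1][CH:5]=[CH2:8])([O-:9])C3)[C@H](C)[C@H]12>>[C@@H]1(CCN(O1)C)[C@@H]1C[C@@H](C[N:7]1[O:9][CH2:8][CH:5]=[CH2:1])SC1=C(N2[C@@H]([C@H](C2=O)[C@H](O)C)[C@H]1C)C(=O)O`. C5-C1 rises to a double bond. C8-C5 drops to a single bond. In kind, the step is a [2,3]-sigmatropic shift of an N-allyl amine oxide.

I check the atoms. N7 carries a formal positive charge and O9 a formal negative charge. N7 holds O9, C1 and two ring carbons. C1 is a methylene joined to C5, and C5 is double-bonded to the terminal C8. The reacting atoms run in one chain: O9, N7, C1, C5, C8. O9 and C8 stand at opposite ends of that chain. In the product both formal charges are gone: N7 is neutral and bonded to O9, and O9 is bonded to C8. One of the ring carbons bears a second ring, five-membered, with a methylated nitrogen bonded to oxygen. The ring also carries a sulfur link to a fused four-membered lactam.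

How long is the bond that must break? The optimised structure shows a C1-N7 separation of 1.49 Å at the start of the path. And the bond that must form, once made? The calculation places C8-O9 at 1.42 Å at the product end of the path. Between those two pictures stands a structure with a C8-O9 length of 1.94 Å and C1-N7 at 1.99 Å at the saddle point.

What does the bonding look like in that structure? Here, the bond orders are of Wiberg's kind, from GFN2-xTB. For the two bonds that change outright I read a bond order of 0.45 for C8-O9 in the transition state and a bond order of 0.36 for C1-N7. And the carbon chain? I read a bond order of 1.48 for C5-C1 and a bond order of 1.42 for C8-C5.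

Both geometries and energies were taken from the neural network potential OrbMol v2. Now the energy: counting starts at the path's first minimum, in gas-phase electronic energy, unless noted. How high is the climb? It comes out as a 25.3 kcal/mol barrier. Where does the step finish? The calculation puts it at a reaction energy of -9.8 kcal/mol, between the two end minima. The path started from a single starting conformer. The potential aims to copy ωB97M-V with def2-TZVPD. To match DFT on similar steps, the energy of the saddle point was lowered by three tenths of a kcal/mol.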